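`COC[N:4]=[N+:9]=[N-:6].C[C:3]([N+](=O)[O-])=[CH2:5]>>COC[N:4]1[N:9]=[N:6][CH2:5][C@:3]1(C)[N+](=O)[O-]`

`C[N:4]=[N+:9]=[N-:6].C[C:3]([N+](=O)[O-])=[CH2:5]>>C[N:4]1[N:9]=[N:6][CH2:5][C@:3]1(C)[N+](=O)[O-]`

The two reactions shown share their class: either one, taken from left to right as drawn, is a 1,3-dipolar cycloaddition of an azide to an alkene.

The single change between the two structures is the group on N4: a methoxymethyl group in the methoxymethyl member, a methyl group in the methyl member. The left-hand side of each reaction holds two separate molecules. One is the azide, a chain of three nitrogens, N4, N9 and N6, with a positive formal charge on N9 and a negative one on N6. The other is an alkene whose C3 bears a methyl group and a nitro group and whose C5 is a methylene end. The right-hand side holds one molecule, a five-membered ring of N4, N9, N6, C5 and C3. For both members the ring has two new bonds, N4-C3 and N6-C5. N4-N9 drops to a single bond, and C3-C5 drops to a single bond. No link between two atoms is lost, and the formal charges on N9 and N6 are gone. The changed group sits directly on N4, an atom whose bonds change, on both sides: at the end of the azide chain on the left, and on the ring on the right, where N4 is bonded to C3 and N9. In the methoxymethyl member the group's oxygen is separated from N4 by one carbon.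

Neither kind of energy has structures of its own: structures and harmonic frequencies are those of B3LYP-D3(BJ)/def2-SVP; for both members the reaction energy is taken between the separate, relaxed molecules of the two sides, right-hand side less left-hand side; lower means further towards the negative; at 1.0 kcal/mol or less apart, two reaction energies are too close to call; what is compared throughout is the reaction energy at B3LYP-D3(BJ)/def2-SVP in the gas phase; each free energy is that of ideal gases at 1 atm and 298.15 K; where two molecules become one, the free motion of two is traded for vibration in one, and the entropy so lost puts the reaction energy in free energy above the electronic one.

In electronic energy, -31.4 kcal/mol is computed as the reaction energy of the methoxymethyl member, -29.8 kcal/mol as that of the methyl member; the difference comes to 1.6 kcal/mol, and the lower value belongs to the methoxymethyl member.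

The methoxymethyl member's reaction energy in free energy amounts to -14.2 kcal/mol, the methyl member's to -12.8 kcal/mol: a difference of 1.4 kcal/mol, and the methoxymethyl member lies lower.

On paper, the methyl member's reaction forwards and the methoxymethyl member's backwards add up to an exchange, whose energy is the methyl member's reaction energy less the methoxymethyl member's.

The methoxymethyl member's reaction energy shifts by +17.2 kcal/mol between electronic energy and free energy; the methyl member's shifts by +17.0 kcal/mol; the difference reads +1.6 kcal/mol in electronic energy and +1.4 kcal/mol in free energy and so changes by 0.2 kcal/mol.

For 490 pairs from 505 reactions of the class, by size, reaction energies shift by 17.6 kcal/mol in the median and differences change by 0.4 kcal/mol; eight in ten differences change by no more than 0.7 kcal/mol; 350 pairs can be ranked in electronic energy, and in free energy the ranking is unchanged in 320, reversed in 1 and lost, as too close, in 29; this pair is part of that count.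

If a further pair from the class is to be judged, the difference in electronic energy serves as the estimate in free energy, to within 0.7 kcal/mol eight times out of ten; the ranking is kept in 320 of 350 ranked pairs; one reaction energy alone shifts by 17.6 kcal/mol in the median, at least double the 0.4 kcal/mol of a difference; the counts compare one setting with the other and give no verdict on the harmonic treatment.

The rule, applied to this pair, misses by 0.2 kcal/mol, within the 0.7 kcal/mol allowed; and the methoxymethyl member keeps the lower reaction energy from electronic energy to free energy.

How often such an estimate holds was counted on some computed cases of the class; for further cases it may hold less often.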